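Notes to self on this fragmentation, read off `[H]/N=[C:6](/[C:9](=C)/[N:3]=[CH:7]/O)[NH2:5]` to begin with. C6 is the amidine carbon: it bears an imino nitrogen, the amino nitrogen N5 with H5 on it, and C9. C9 carries a terminal methylene group and N3. N3 is doubly bonded to C7, and C7 carries a hydroxyl group and one hydrogen. The products are `N=[C:6]=[NH:5]` and `C=[C:9]=[N:3][CH2:7]O`. Setting the drawings side by side: C7-H5 forms, N5-H5 breaks, C6-C9 breaks. Alongside these, C6-N5 rises to a double bond, C9-N3 rises to a double bond, and C7-N3 drops to a single bond. The reacting atoms H5, N5, C6, C9, N3 and C7 form a ring of six at the transition state.

What would one expect from the structures alone? The forecaster reasoned that the carbon-carbon bond to be cut joins two unsaturated carbons and should be strong. It reasoned that a proton-like amino hydrogen would be handed to the electrophilic carbon of an imine, a mismatch in polarity that should raise the barrier. The forecaster thought the hydroxyl group on that carbon would make the mismatch slightly worse. The forecaster pictured H5 close to its new carbon partner at the saddle point, with the carbon-carbon bond stretched in response. The forecaster judged the two events close in progress but expected the heavy-atom cleavage to register as further along than the new bond to hydrogen.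

The saddle point and the energies are the RGD1 data set's: electronic energies at B3LYP-D3/TZVP in the gas phase, each side as the set optimised it, each molecule on its own. The set assigned the saddle point to this reaction with a trained classifier and reports no path followed from it at a DFT level. Bond orders (Wiberg, IAO basis) and IAO charges are ours, at B3LYP-D3(BJ)/def2-SVP on the set's geometries.

Geometry comes next, and the optimised saddle point has lengths of 1.33 Å for C7-H5 and 1.33 Å for N5-H5 and 2.23 Å for C6-C9 at the transition state. For the new bond to hydrogen, the forecast of 1.32 Å for C7-H5 came out 0.01 Å too short, which counts as a hit. The forecast of 2.05 Å for C6-C9 came out 0.18 Å too short.

How far has each bond come? In shares of bond-order change, C7-H5 has made 49% of its change in bond order, and N5-H5 has made 53% of its change in bond order. For the carbon-carbon bond, C6-C9 has made 69% of its change in bond order. Of the two breaking bonds, at the transition state, N5-H5 is less advanced than C6-C9. As to the cleavage set against the new bond: the blind forecast that C6-C9 would be further along than C7-H5 at the transition state has the numbers leaning in its favour: they put C6-C9 ahead, though not by enough on every measure for a firm call. For the look of the whole picture, the transition state is central, and the calculation assigns a synchronicity of 0.90 at the transition state.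

Now the energies. The calculation gives a barrier of 78.9 kcal/mol above the reactant. On that height, the blind forecast of 75.0 kcal/mol for the barrier came out 3.9 kcal/mol too low. Comparing the two sides yields a reaction energy that comes to 34.7 kcal/mol. The way back has a reverse barrier above the separate products that comes to 44.2 kcal/mol.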